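`Clc1ccc(/[CH:2]=[S+:4]/[O-:8])cc1.c1coc([C:7]#[CH:6])n1`

The bonds to make are C2-C7 and O8-C6. C2-C7 forms between the hydrogen-bearing carbon of one molecule and the substituted carbon of a triple bond in the other, and O8-C6 forms between the oxygen of the first molecule and the end carbon of that triple bond. In the same step C2-S4 drops to a single bond and C7-C6 drops to a double bond. Nothing in the drawing is broken outright.

The molecule that supplies C2 is `Clc1ccc(/[CH:2]=[S+:4]/[O-:8])cc1`. C2 carries one hydrogen and a para-chlorophenyl group and is doubly bonded to S4. S4 bears a formal positive charge and is singly bonded to O8, which bears a formal negative charge. As drawn, the chlorophenyl group stands trans to O8 across the double bond.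

The other molecule is `c1coc([C:7]#[CH:6])n1`. Its triple bond runs between C7 and C6. C6 is the end carbon and carries one hydrogen. C7 carries an oxazole ring, attached through the ring carbon that lies between the ring oxygen and the ring nitrogen.

The product is `Clc1ccc([C@@H:2]2[S:4][O:8][CH:6]=[C:7]2c2ncco2)cc1`. Its new ring is five-membered. Going round it from C2, the atoms are S4, O8, C6 and C7, and then C2 again. The formal charges on S4 and O8 are gone in this drawing, and the two atoms stand next to each other in the ring. C2 is now a stereocentre and still carries its hydrogen and the chlorophenyl group, with the chlorine para to C2 on the phenyl ring. C7 still carries the oxazole ring and C6 its hydrogen, and these two atoms are the alkene carbons of the new ring.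

49 reactions that we have computed ourselves make up a card of this reaction's class: each, as drawn, a 1,3-dipolar cycloaddition of a sulfine (a thiocarbonyl oxide) to an alkyne, each with a path that joins its two ends; all of them are computed here along the path that bonds the substituted carbon of the alkyne to the carbon end of the dipole, and vary in the group trans to the oxygen on the thiocarbonyl S-oxide's hydrogen-bearing carbon and in the group on the triple bond; the card was counted without this reaction, of which the same holds. The level is ωB97M-V/def2-TZVP//B3LYP-D3(BJ)/def2-SVP in the gas phase, the energies are electronic, and a barrier counts from the separated molecules. Eight of ten barriers of the card lie between 14.8 kcal/mol and 23.4 kcal/mol; the median, 16.8 kcal/mol, is the estimate for this reaction. How far such an estimate carries, the members show: left out in turn and given the median of the others, they are missed by 2.6 kcal/mol on the mean; for 53% of them the estimate lies within two kcal/mol. For this reaction the calculation gives a barrier of 16.3 kcal/mol. That lies inside the span of the card's middle eight tenths. The estimate came out 0.5 kcal/mol too high, a miss smaller than the card's mean error of 2.6 kcal/mol. At the saddle point, C2-C7: between 2.29 Å and 2.43 Å in eight of ten of the card's reactions, 2.35 Å in their median, which is the estimate, 2.44 Å in the calculation, 0.09 Å apart; O8-C6: between 1.92 Å and 2.09 Å in eight of ten of the card's reactions, 2.02 Å in their median, which is the estimate, 1.91 Å in the calculation, 0.11 Å apart. C2-C7 is the longer of the two forming bonds in the card's estimate and in the calculation alike. By how far its bonds have changed, this is an early transition state.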